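The bonds to be made and broken are those of `CC(=O)OC[C:10]1=[CH:9][CH2:12][CH2:6][CH:3]=[C:1]1C.Cl[C:11]#[CH:4]>>CC(=O)OC[c:10]1[cH:9][cH:12][cH:6][cH:3][c:1]1C.Cl[CH:11]=[CH2:4]`: H12-C12 and C6-H6 break, H12-C4 and H6-C11 form. The ring of `CC(=O)OC[C:10]1=[CH:9][CH2:12][CH2:6][CH:3]=[C:1]1C` has six carbon atoms. Its two bonded methylene carbons, C12 and C6, each give up one hydrogen to the alkyne `[CH:4]#[C:11]Cl`: H12 goes to C4, the alkyne carbon that bears a hydrogen, and H6 goes to C11, the alkyne carbon that bears chlorine. C4-C11, drawn triple in the alkyne, is drawn double in `C=CCl`, and the ring is drawn as a benzene ring in `CC(=O)OC[c:10]1[cH:9][cH:12][cH:6][cH:3][c:1]1C`. All four members share these changes, and all four carry a methyl group on C1.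

What varies is the group on C10. That carbon gives up no hydrogen and takes no part in the bonds that form or break. C9 stands between it and C12, while C1 and C3 stand between it and C6. The members fall into two pairs by the atom bound to C10. In `CCOC1=CCCC=C1C`, the ethoxy member, and `COC1=CCCC=C1C`, the methoxy member, that atom is oxygen. In `CC(=O)OCC1=CCCC=C1C`, the acetoxymethyl member, and `CCCC1=CCCC=C1C`, the propyl member, it is a methylene carbon, and in the acetoxymethyl group that methylene carbon bears an oxygen of its own.

Several questions stay open. How high is the barrier to this double transfer of hydrogen, and does it shift with the group on C10? Which other quantity moves from member to member alongside it? What does the transition state look like in each pair?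

Energies enter at this point, and for all of them the level is ωB97M-V/def2-TZVP//B3LYP-D3(BJ)/def2-SVP in the gas phase, the energies are given in electronic energy and a barrier is counted from the separated molecules, unless something else is named. The calculation ranks the members in rising order of the barrier in electronic energy above the separated molecules at ωB97M-V/def2-TZVP//B3LYP-D3(BJ)/def2-SVP in the gas phase: the acetoxymethyl member, 32.5 kcal/mol, and the propyl member, 32.9 kcal/mol, and the ethoxy member, 33.1 kcal/mol, and the methoxy member, 33.1 kcal/mol, about the same. The series spans a range of 0.6 kcal/mol between the lowest and the highest value of the barrier in electronic energy above the separated molecules at ωB97M-V/def2-TZVP//B3LYP-D3(BJ)/def2-SVP in the gas phase in the series.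

Does the energy of the whole transformation shift from member to member as well? The members stand in rising order of the reaction energy in electronic energy between the separate, relaxed molecules of the two sides at ωB97M-V/def2-TZVP//B3LYP-D3(BJ)/def2-SVP in the gas phase: the propyl member, -56.4 kcal/mol, and the acetoxymethyl member, -56.3 kcal/mol, and the ethoxy member, -55.8 kcal/mol, and the methoxy member, -55.6 kcal/mol, about the same.

The transition state comes next, and with it bond orders and charges: bond orders are Wiberg bond orders in the IAO basis and charges are IAO charges, at B3LYP-D3(BJ)/def2-SVP. As for its place on the path, the transition state is early in all four members. Take one bond that forms and one that breaks, H6-C11 and H12-C12. The optimised structures of the oxygen pair have 1.53 Å for H6-C11 and 1.23 Å for H12-C12 at the transition state of the ethoxy member, and 1.52 Å for H6-C11 and 1.23 Å for H12-C12 at the transition state of the methoxy member. Those of the carbon pair have 1.52 Å for H6-C11 and 1.23 Å for H12-C12 at the transition state of the acetoxymethyl member, and 1.52 Å for H6-C11 and 1.23 Å for H12-C12 at the transition state of the propyl member.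

How far has the transfer of H12 come, measured on both of its bonds? H12-C4 has covered 28% of the way to its product bond order, and H12-C12 has covered 31% of the way to its product bond order. At the transition state of the propyl member, H12-C12 and H12-C4 are about equally far along. On the oxygen side, H12-C4 has covered 29% of the way to its product bond order at the transition state of the ethoxy member, and H12-C12 has covered 32% of the way to its product bond order. H12-C12 and H12-C4 are about equally far along at the transition state of the ethoxy member.

The remaining quantity is the charge on C12, the carbon that gives up H12. The oxygen pair carries -0.20 e on C12 at the transition state of the ethoxy member and -0.20 e on C12 at the transition state of the methoxy member. The carbon pair carries -0.21 e on C12 at the transition state of the acetoxymethyl member and -0.21 e on C12 at the transition state of the propyl member.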